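For the bonds that have to be made and broken, labelled atom by atom, the drawing to read is `[CH:1]#[N+:7][CH2-:8].CC(=O)N[C:6](C)=[CH2:9]>>CC(=O)N[C@@:6]1(C)[CH2:8][N:7]=[CH:1][CH2:9]1`. As drawn, from left to right, this step is a 1,3-dipolar cycloaddition of a nitrile ylide to an alkene. Two new bonds are made, C1-C9 and C8-C6, and no atom leaves its partner. The ylide, `[CH:1]#[N+:7][CH2-:8]`, has C1 with one hydrogen, triply bonded to N7, which bears the formal positive charge. N7 is singly bonded to C8, a methylene carbon with the formal negative charge. The alkene, `[CH2:9]=[C:6](C)NC(C)=O`, is an acetamide whose nitrogen is attached to C6. C6 also carries a methyl group and is doubly bonded to C9, a terminal methylene carbon. C9-C6 drops to a single bond. The product, `CC(=O)N[C@:6]1(C)[CH2:9][CH:1]=[N:7][CH2:8]1`, is a neutral five-membered cyclic imine, and both formal charges of the ylide are gone. Its ring runs from C6 through C8, N7, C1 and C9 back to C6, with a double bond between N7 and C1 where the ylide had the triple bond. C6 is a stereocentre as drawn, bearing two ring carbons, the methyl group and the amide nitrogen. C8 and C9 are both ring methylene carbons. Both levels are run on one set of geometries, from B3LYP-D3(BJ)/def2-SVP; reaction energies are differences between the separate, relaxed molecules of the two sides; all energies are electronic energies in the gas phase. This step's reaction energy is -59.9 kcal/mol at B3LYP/def2-SVP and -66.8 kcal/mol at B3LYP-D3(BJ)/def2-SVP: a shift of -6.9 kcal/mol. Within the class, over 262 counted steps, the same change of level shifts the reaction energy by -7.4 kcal/mol in the median, by -9.0 kcal/mol to -6.1 kcal/mol in eight of ten; among those counted, this step lies inside that span. On a further step of the class, its reaction energy at B3LYP/def2-SVP less 7.4 kcal/mol stands for the one at B3LYP-D3(BJ)/def2-SVP, with a margin of 1.6 kcal/mol, as far as that span reaches from the median; the margin is on the shift between the two levels alone, not on how accurate either level is. Worked on this step, -59.9 kcal/mol less 7.4 kcal/mol makes -67.3 kcal/mol, against -66.8 kcal/mol at B3LYP-D3(BJ)/def2-SVP, a gap of 0.5 kcal/mol, inside the margin. With the geometries unchanged, a better level, ωB97M-V/def2-TZVP, gives this step a reaction energy of -75.0 kcal/mol.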